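`C[n:6]1[n:7][n:9][c:5](-c2ccc(-c3ccc(Cl)cc3)cc2)[n:3]1`

The reactant is built around a five-membered tetrazole ring. N6 carries a methyl group, C5 carries a chlorobiphenyl group, and N3, N7 and N9 carry no substituent. N3 stands between the two substituted atoms N6 and C5. The reaction as drawn is `C[n:6]1[n:7][n:9][c:5](-c2ccc(-c3ccc(Cl)cc3)cc2)[n:3]1>>C[N-:6][N+:3]#[C:5]c1ccc(-c2ccc(Cl)cc2)cc1.[N:7]#[N:9]`. As drawn, from left to right, this step is a loss of dinitrogen from a 2,5-disubstituted tetrazole to a nitrile imine. C5-N9 and N6-N7 break, N7 and N9 leave as dinitrogen, the methyl group stays on N6, and the chlorobiphenyl group stays on C5. On the product side C5-N3 and N7-N9 are drawn as triple bonds.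

How high is the saddle point between these two ends of the path? Which kind of energy does a quoted barrier belong to, and from which starting point is it counted? Barriers are counted from the reactant at its lowest located minimum; unless something else is named they are given in electronic energy, in the gas phase, at ωB97M-V/def2-TZVP//B3LYP-D3(BJ)/def2-SVP. The calculation gives this step a 52.0 kcal/mol barrier in electronic energy above the reactant at its lowest located minimum at ωB97M-V/def2-TZVP//B3LYP-D3(BJ)/def2-SVP in the gas phase. Zero-point energy comes in next, and the step then shows a 48.2 kcal/mol barrier in electronic energy with zero-point energy above the reactant at its lowest located minimum at ωB97M-V/def2-TZVP//B3LYP-D3(BJ)/def2-SVP in the gas phase. Passing on to enthalpy, the step has a 48.9 kcal/mol barrier in enthalpy above the reactant at its lowest located minimum at ωB97M-V/def2-TZVP//B3LYP-D3(BJ)/def2-SVP in the gas phase. Free energy is the next kind, with a 47.3 kcal/mol barrier in free energy (harmonic, 1 atm) above the reactant at its lowest located minimum at ωB97M-V/def2-TZVP//B3LYP-D3(BJ)/def2-SVP in the gas phase. On the geometry level itself, going from electronic energy to free energy (harmonic, 1 atm) at B3LYP-D3(BJ)/def2-SVP in the gas phase lowers the barrier, counted from the reactant at its lowest located minimum, by 4.7 kcal/mol. Treating the low modes after Grimme, the calculation arrives at a 47.5 kcal/mol barrier in free energy (low modes after Grimme, 1 atm) above the reactant at its lowest located minimum at ωB97M-V/def2-TZVP//B3LYP-D3(BJ)/def2-SVP in the gas phase.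

The standard state of a free energy is the reference concentration or pressure at which every species is taken to stand when that free energy is quoted. On the concentration scale, the harmonic treatment comes out at a 47.3 kcal/mol barrier in free energy (harmonic, 1 M) above the reactant at its lowest located minimum at ωB97M-V/def2-TZVP//B3LYP-D3(BJ)/def2-SVP in the gas phase. The low modes after Grimme on that scale give a 47.5 kcal/mol barrier in free energy (low modes after Grimme, 1 M) above the reactant at its lowest located minimum at ωB97M-V/def2-TZVP//B3LYP-D3(BJ)/def2-SVP in the gas phase.

From where does the count begin? The reactant is one molecule, so the count starts from that molecule alone. The path offers a starting point of its own at its reactant end, and the saddle point stands at a 52.0 kcal/mol barrier in electronic energy above the minimum at the reactant end of the path at ωB97M-V/def2-TZVP//B3LYP-D3(BJ)/def2-SVP in the gas phase.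

Where does the step lead? The step has a reaction energy in electronic energy between the minima at the two ends of the path at B3LYP-D3(BJ)/def2-SVP in the gas phase that comes to 25.4 kcal/mol. The step shows a reaction energy in electronic energy between the minima at the two ends of the path at ωB97M-V/def2-TZVP//B3LYP-D3(BJ)/def2-SVP in the gas phase that comes to 27.2 kcal/mol.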